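Bonds to make and change in `[CH2:4]=[O+:5][O-:3].CO[C:7](C)=[CH2:1]>>CO[C@:7]1(C)[CH2:4][O:5][O:3][CH2:1]1`: C4-C7 forms, O3-C1 forms, C4-O5 drops to a single bond and C7-C1 drops to a single bond. As drawn, from left to right, this step is a 1,3-dipolar cycloaddition of a carbonyl oxide to an alkene.

Now the reactants, one at a time. The carbonyl oxide, `[CH2:4]=[O+:5][O-:3]`, is a chain of three heavy atoms: C4, O5, O3. C4 is a methylene carbon, with two hydrogens and no other group on it. It is joined to O5 by a double bond, and O5 carries the formal positive charge. O3 is bonded to O5 by a single bond and carries the formal negative charge. So the chain has a carbon end and an oxygen end, and those two ends are the atoms that take up new bonds.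

The alkene, `CO[C:7](C)=[CH2:1]`, has its double bond between C7 and C1. C1 is a bare methylene end: two hydrogens, no substituent. C7 is the substituted end. It bears a methoxy group, attached through its oxygen, and a methyl group, and it has no hydrogen.

Matching up the ends: C4 goes to C7, and O3 goes to C1. So the carbon end of the chain meets the substituted end of the alkene, and the oxygen end meets the bare methylene end.

The product, `CO[C@:7]1(C)[CH2:4][O:5][O:3][CH2:1]1`, is a saturated five-membered ring with three ring carbons and two ring oxygens side by side. Walking round it from C7, the atoms run C4, O5, O3, C1 and back to C7. C4 now stands between C7 and O5, and C1 between O3 and C7, each still a methylene carbon with its two hydrogens. C7 keeps its methoxy and methyl groups, and despite the mark in the drawing it is not a stereocentre, as its two ring arms differ only in their labels. The formal charges on O5 and O3 are gone, and the product is neutral. Both reactants end up in this single molecule, and no atom leaves.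

What to ask of the path: how far have C4-C7 and O3-C1 come at the saddle point, and where does that put this step among its own class?

Energies are electronic, at B3LYP-D3(BJ)/def2-SVP in the gas phase, counted from the complex of the two partners; how far a bond has come means the share made of its change in Wiberg bond order between the path's two ends. The barrier comes to 9.1 kcal/mol, the reaction energy to -49.9 kcal/mol. The saddle point has C4-C7 at 2.29 Å (bond order 0.28) and O3-C1 at 2.27 Å (bond order 0.26). On the mean the two forming bonds have come 27% of their way at the saddle point; the 97 steps of its class computed alike show a median of 21%, eight of ten between 17% and 27%: this step lies at the upper edge of that span, within a point of its end. These steps split at their median reaction energy, -52.6 kcal/mol: the more downhill half has its saddle points at a median of 20%, the other half at 25%: in this class the bonds have come less far at the saddle points of the more downhill steps; this step is of the less downhill half. Its class beside two others computed alike, in the order of their median reaction energies; each gives that median and the median of how far the bonds have come at the saddle points: this step's own class, 97 steps: -52.6 kcal/mol, 21%; 212 steps of the kind a 1,3-dipolar cycloaddition of an azimine to an alkene: -29.1 kcal/mol, 38%; 338 steps of the kind a four-electron ring opening of a 1-azetine: -6.2 kcal/mol, 47%. A next step of this step's class has 6 points to allow for around the class's median: eight of ten or more of its steps keep within that; less far the more downhill that next step is.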